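`C=C[C:2]#[N+:4][O-:9].COC[C:8](C(F)F)=[O:3]`

A vinyl group sits on C2 of one molecule, and a methoxymethyl group and a difluoromethyl group sit on the carbonyl carbon C8 of the other: `C=C[C:2]#[N+:4][O-:9].COC[C:8](C(F)F)=[O:3]>>C=C[C:2]1=[N:4][O:9][C@@:8](COC)(C(F)F)[O:3]1`. As drawn, from left to right, this step is a 1,3-dipolar cycloaddition of a nitrile oxide to a carbonyl group.

In `C=C[C:2]#[N+:4][O-:9]`, C2 is joined to N4 by a triple bond, and N4 carries O9; N4 bears a formal positive charge and O9 a formal negative one. In the ketone `COC[C:8](=[O:3])C(F)F`, C8 is double-bonded to O3. The methoxymethyl group reaches C8 through its methylene carbon, whose other neighbour is the ether oxygen. The difluoromethyl carbon holds two fluorines and one hydrogen. Two bonds form: C2-O3 and O9-C8. O3-C8 drops to a single bond. C2-N4 is drawn double in `C=C[C:2]1=[N:4][O:9][C@@:8](COC)(C(F)F)[O:3]1`, and that structure has no formal charges on N4 and O9. C2, N4, O9, C8 and O3 make up a five-membered ring in the product, with O3 and O9 both on C8. C8 there bears four different groups and is drawn as one stereoisomer.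

Each barrier stands above the separated molecules; no structure was relaxed in a solvent model: each such model acts on the gas-phase geometries as they are; one level serves throughout, B3LYP-D3(BJ)/def2-SVP, and the energies are electronic. For this step the calculation gives a barrier of 4.9 kcal/mol in the gas phase and of 8.1 kcal/mol in a conductor-like polarizable continuum model of acetonitrile: a change of +3.2 kcal/mol. Looking at all 72 counted steps of this class, the shift of the barrier has +2.8 kcal/mol as its median and +2.3 kcal/mol to +3.5 kcal/mol as the span of eight in ten; this step, itself counted, lies within that span. For a further step that belongs to this class, its barrier in the gas phase plus 2.8 kcal/mol stands for the one in the conductor-like model of acetonitrile, plus or minus 0.7 kcal/mol, the farthest that the span runs from its median; the margin speaks of the shift alone and leaves open whether the continuum model is right. Worked through for this step, 4.9 kcal/mol plus 2.8 kcal/mol equals 7.7 kcal/mol; the calculation in the conductor-like model of acetonitrile gives 8.1 kcal/mol, a distance of 0.4 kcal/mol, inside the margin; had nothing been added, 3.2 kcal/mol would lie between the two.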